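Question: in `C[O:8][C:5][CH2:1]c1ccccc1Cl>>C[O:8]/[CH:5]=[CH:1]\c1ccccc1Cl`, what happens at the bonds H1-C5 and H1-C1, and what are the two molecules on either side of the arrow?

As drawn, from left to right, this step is a 1,2-shift of hydrogen in a singlet carbene.

H1-C5 forms and H1-C1 breaks, and H1 is the atom that changes its partner between the two neighbouring carbons. The molecule on the left is a carbene bearing a methoxy group. C5 is its carbene carbon: as drawn it has two bonds, carries no hydrogen and bears no formal charge, and the methoxy group is attached to it through O8. C1 is a saturated carbon with two hydrogens, of which H1 is one, and it carries an aromatic ring with a chlorine atom in the ortho position. The molecule on the right is an isomer of the carbene, an enol ether in which the methoxy group stands on one end of an alkene and the chlorinated ring on the other. H1 is now the hydrogen on C5, and C1 has one hydrogen in place of two. C1-C5, drawn as a single bond on the left, rises to a double bond on the right. The product is drawn with a defined geometry at that double bond: the methoxy group on C5 and the ring on C1 are cis to each other.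

Throughout this class one molecule becomes another; a single level serves throughout, B3LYP-D3(BJ)/def2-SVP in the gas phase, for geometries and harmonic frequencies too; a reaction energy here is the product side's energy less the reactant side's, taken between the reactant and the product, each at its lowest located minimum; 298.15 K, every species an ideal gas at 1 atm. This step's reaction energy is -53.9 kcal/mol in electronic energy and -53.3 kcal/mol in free energy: a correction of +0.6 kcal/mol. This correction is made of +1.2 kcal/mol in zero-point energy and thermal enthalpy and -0.6 kcal/mol in the entropy term. For the 14,077 computed steps of whatever class in which one molecule becomes another, the largest with 26 non-hydrogen atoms, the corrections have their median at 0.0 kcal/mol; -1.7 kcal/mol to +2.8 kcal/mol holds four in five; for a step whose class is not counted, that gives: the electronic reaction energy as it stands, margin 2.8 kcal/mol. Set apart as this class, 117 counted steps show a median correction of +1.7 kcal/mol, with +0.3 kcal/mol to +2.8 kcal/mol for four in five; the step told here stands inside that range. To estimate the reaction energy in free energy of a further step of this class, add 1.7 kcal/mol to its electronic reaction energy and allow 1.4 kcal/mol (how far that range reaches from its median); such a margin covers the correction alone and says nothing of how accurate either reaction energy is. This step by the coarser rule: -53.9 kcal/mol unchanged, against -53.3 kcal/mol from the calculation, a gap of 0.6 kcal/mol, inside that rule's margin of 2.8 kcal/mol. The class's rule, worked likewise: -53.9 kcal/mol plus 1.7 kcal/mol gives -52.2 kcal/mol, 1.1 kcal/mol from the computed -53.3 kcal/mol, inside the class's margin of 1.4 kcal/mol; here the coarser rule comes nearer.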